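All four paths start from the same two molecules, the diene `C[C:5]1=[CH:7]CC[CH:8]=[CH:1]1` and the dienophile `NC(=O)[CH:3]=[CH2:4]`. In the ring of the diene, C5 carries the methyl group and is double-bonded to C7, C8 is double-bonded to C1, and the single bond C5-C1 joins the two double bonds. The dienophile has the carbamoyl group on C3, and C4 is its methylene end. In each path, C7 and C8 are the atoms of the diene that take up new bonds to the dienophile, and the reacting atoms form a ring of six atoms at the transition state. The drawn structures also show what happens to the old bonds: C5-C1 rises to a double bond, while C7-C5, C1-C8 and C4-C3 each drop to a single bond.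

The fork lies in how the two molecules meet. One pairing of the atoms goes by the name para, with C7-C4 and C8-C3 as the new bonds: `C[C:5]1=[CH:7]CC[CH:8]=[CH:1]1.NC(=O)[CH:3]=[CH2:4]>>C[C:5]1=[CH:1][C@H:8]2CC[C@@H:7]1[CH2:4][C@@H:3]2C(N)=O`. The other goes by the name meta, with C7-C3 and C8-C4 as the new bonds: `C[C:5]1=[CH:7]CC[CH:8]=[CH:1]1.NC(=O)[CH:3]=[CH2:4]>>C[C:5]1=[CH:1][C@H:8]2CC[C@@H:7]1[C@H:3](C(N)=O)[CH2:4]2`. Each pairing can then go by a second name, endo where the carbamoyl group points towards the diene's two inner carbons, and exo where it points away from them. That makes four products: `CC1=C[C@H]2CC[C@@H]1C[C@@H]2C(N)=O` (exo para), `CC1=C[C@@H]2CC[C@H]1[C@H](C(N)=O)C2` (endo meta), `CC1=C[C@H]2CC[C@@H]1[C@H](C(N)=O)C2` (exo meta) and `CC1=C[C@@H]2CC[C@H]1C[C@@H]2C(N)=O` (endo para). How far has each new bond come at each transition state? How high does each saddle point stand above the separated molecules? Does the pairing of the atoms or the second name separate the paths?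

For the progress of a bond, the bond orders are of Wiberg's kind, in the IAO basis, at B3LYP-D3(BJ)/def2-SVP. Start with the exo para path. Its saddle point shows C7-C4 at 2.12 Å and C8-C3 at 2.48 Å at the transition state of the exo para path. As for progress, C7-C4 has covered 42% of the way to its product bond order, and C8-C3 has covered 26% of the way to its product bond order. The height of this structure is an energy, and unless something else is named, an energy here is an electronic energy at ωB97M-V/def2-TZVP on geometries from B3LYP-D3(BJ)/def2-SVP in the gas phase and a barrier is counted from the separated molecules. The optimised structure has a barrier on the exo para path of 18.1 kcal/mol in electronic energy above the separated molecules at ωB97M-V/def2-TZVP//B3LYP-D3(BJ)/def2-SVP in the gas phase.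

Next comes the endo meta path, where C7 meets C3 and C8 meets C4. Its saddle point shows C7-C3 at 2.41 Å and C8-C4 at 2.13 Å at the transition state of the endo meta path. In bond order, C7-C3 has covered 28% of the way to its product bond order, and C8-C4 has covered 42% of the way to its product bond order. This structure comes with a barrier on the endo meta path of 17.5 kcal/mol in electronic energy above the separated molecules at ωB97M-V/def2-TZVP//B3LYP-D3(BJ)/def2-SVP in the gas phase.

The exo meta path keeps this pairing of the atoms under the other name. Its saddle point shows C7-C3 at 2.41 Å and C8-C4 at 2.14 Å at the transition state of the exo meta path. In bond order, C7-C3 has covered 29% of the way to its product bond order, and C8-C4 has covered 41% of the way to its product bond order. Here the calculation has a barrier on the exo meta path of 18.8 kcal/mol in electronic energy above the separated molecules at ωB97M-V/def2-TZVP//B3LYP-D3(BJ)/def2-SVP in the gas phase.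

The endo para path returns to the pairing of C7 with C4 and C8 with C3. Its saddle point shows C7-C4 at 2.12 Å and C8-C3 at 2.42 Å at the transition state of the endo para path. In bond order, C7-C4 has covered 43% of the way to its product bond order, and C8-C3 has covered 27% of the way to its product bond order. The computed structure stands at a barrier on the endo para path of 16.8 kcal/mol in electronic energy above the separated molecules at ωB97M-V/def2-TZVP//B3LYP-D3(BJ)/def2-SVP in the gas phase.

The four barriers can now be set side by side, beginning with the two endo paths. The barrier in electronic energy above the separated molecules at ωB97M-V/def2-TZVP//B3LYP-D3(BJ)/def2-SVP in the gas phase of the endo para path and that of the endo meta path lie 0.7 kcal/mol apart, which counts as about the same. In the calculation, the endo para path and the endo meta path lie too close to name a winner. Within the para pairing, going from the exo para path to the endo para path lowers the barrier in electronic energy above the separated molecules at ωB97M-V/def2-TZVP//B3LYP-D3(BJ)/def2-SVP in the gas phase by 1.3 kcal/mol, from 18.1 kcal/mol to 16.8 kcal/mol. Within the meta pairing, the barrier in electronic energy above the separated molecules at ωB97M-V/def2-TZVP//B3LYP-D3(BJ)/def2-SVP in the gas phase on the exo meta path, 18.8 kcal/mol, is higher than that on the endo meta path, 17.5 kcal/mol. Between the two exo paths, the barrier in electronic energy above the separated molecules at ωB97M-V/def2-TZVP//B3LYP-D3(BJ)/def2-SVP in the gas phase on the exo para path, 18.1 kcal/mol, and that on the exo meta path, 18.8 kcal/mol, are about the same. The series spans a range of 2.0 kcal/mol between the lowest and the highest value of the barrier in electronic energy above the separated molecules at ωB97M-V/def2-TZVP//B3LYP-D3(BJ)/def2-SVP in the gas phase in the series.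

What sets the transition states apart? In the para pairing, at the transition state of the exo para path, C8-C3 is less advanced than C7-C4, and at the transition state of the endo para path, C7-C4 is further along than C8-C3. In the meta pairing, C7-C3 at the transition state of the exo meta path, 2.41 Å, is longer than C8-C4, 2.14 Å, and C8-C4 at the transition state of the endo meta path, 2.13 Å, is shorter than C7-C3, 2.41 Å. As for the position along the path, the transition state is early in all four paths.

What energy lies between the two sides of each path? In rising order of the reaction energy in electronic energy between the separate, relaxed molecules of the two sides at ωB97M-V/def2-TZVP//B3LYP-D3(BJ)/def2-SVP in the gas phase: the endo meta path, -39.9 kcal/mol, and the exo para path, -39.9 kcal/mol, and the exo meta path, -39.7 kcal/mol, and the endo para path, -39.3 kcal/mol, about the same.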